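`C[C:8]1(C)[C:1](=O)[O:3][C@@H:4]1c1ccoc1>>C[C:8](C)=[CH:4]c1ccoc1.O=[C:1]=[O:3]`

`CC(C)(C)[C@@H:4]1[O:3][C:1](=O)[C:8]1(C)C>>CC(C)(C)[CH:4]=[C:8](C)C.O=[C:1]=[O:3]`

The two reactions shown share their class: either one, taken from left to right as drawn, is a loss of carbon dioxide from a beta-lactone ([2+2] cycloreversion to an alkene).

The single change between the two structures is the group on C4: a 3-furyl ring in the 3-furyl member, a tert-butyl group in the tert-butyl member. The left-hand side of each reaction is one molecule, a beta-lactone with a four-membered ring. The ring atoms are C8, C1, O3 and C4, in that order, with C4 bonded to C8. The right-hand side of each reaction is two separate molecules: an alkene, which holds C8 and C4, and carbon dioxide, which holds C1 and O3. The same bonds change in both members. C8-C1 breaks and C4-O3 breaks, so the ring is gone on the right-hand side. C8-C4 rises to a double bond, that of the alkene, and O3-C1 rises to a double bond, one of the two in carbon dioxide. The changed group sits directly on one of the atoms whose bonds change: on the left-hand side it is a substituent on the ring carbon C4, bonded to O3 and C8, and on the right-hand side a substituent on the alkene carbon C4, double-bonded to C8.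

Reactants and products keep the structures optimised at B3LYP-D3(BJ)/def2-SVP, at whichever level their energy is computed; neither the kind of energy nor the medium changes: each number is an electronic reaction energy in the gas phase; which member has the lower, that is the more negative, reaction energy is said only for differences above 1.0 kcal/mol; right-hand side less left-hand side, taken between the separate, relaxed molecules of the two sides: that is either member's reaction energy.

At B3LYP/def2-SVP the reaction energy of the 3-furyl member is -16.4 kcal/mol and that of the tert-butyl member -12.2 kcal/mol, so that the 3-furyl member lies 4.2 kcal/mol lower.

For the reaction energy at B3LYP-D3(BJ)/def2-SVP the calculation returns -11.6 kcal/mol for the 3-furyl member and -6.9 kcal/mol for the tert-butyl member; the 3-furyl member's reaction energy is the lower of the two, by 4.7 kcal/mol.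

The difference, the tert-butyl member's reaction energy less the 3-furyl member's, is itself a reaction energy: that of a formal exchange, the tert-butyl member's reaction run forwards and the 3-furyl member's run backwards.

The step from B3LYP/def2-SVP to B3LYP-D3(BJ)/def2-SVP changes the reaction energy of the 3-furyl member by +4.8 kcal/mol and that of the tert-butyl member by +5.3 kcal/mol: the difference goes from +4.2 kcal/mol to +4.7 kcal/mol, a change of 0.5 kcal/mol.

In this class, where 196 pairs of 106 reactions are counted, a pair's difference changes by a median of 0.2 kcal/mol, against 4.1 kcal/mol for a reaction energy alone, both as sizes; in eight pairs out of ten the change is 0.6 kcal/mol or less; a lower member can be named at B3LYP/def2-SVP in 140 pairs: at B3LYP-D3(BJ)/def2-SVP the same member is lower in 138, the other in none, and the call is too close in 2; this pair is one of the pairs counted for the class.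

If a pair is a new one of this class, the difference at B3LYP/def2-SVP is kept as the estimate at B3LYP-D3(BJ)/def2-SVP, with 0.6 kcal/mol either way covering eight cases out of ten; in 138 of the 140 ranked pairs the lower member stays the same; one reaction energy alone shifts by 4.1 kcal/mol in the median, at least double the 0.2 kcal/mol of a difference; the 0.6 kcal/mol reflects how the differences scatter, not how accurate either level is.

The rule, applied to this pair, misses by 0.5 kcal/mol, within the 0.6 kcal/mol allowed; at B3LYP/def2-SVP as at B3LYP-D3(BJ)/def2-SVP, the lower reaction energy belongs to the 3-furyl member.

How often such an estimate holds was counted on some computed cases of the class; for further cases it may hold less often.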